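`c1ccc(O[C:7](/[CH:5]=[CH:1]\[CH:9]=[CH2:2])=[CH2:3])cc1>>c1ccc(O[C:7]2=[CH:5][CH:1]=[CH:9][CH2:2][CH2:3]2)cc1`

`Brc1ccc([C:7](/[CH:5]=[CH:1]\[CH:9]=[CH2:2])=[CH2:3])cc1>>Brc1ccc([C:7]2=[CH:5][CH:1]=[CH:9][CH2:2][CH2:3]2)cc1`

The two reactions drawn here belong to one class: read from left to right, each is a 6 pi electrocyclic ring closure.

The single change between the two structures is the group on C7. The phenoxy member carries a phenyl ring joined to C7 through an oxygen atom; the 4-bromophenyl member carries a benzene ring bonded directly to C7, with a bromine atom on the ring carbon opposite that attachment. Each reactant is an open-chain conjugated triene. C7-C3, C1-C5 and C2-C9 are its double bonds, and C5-C7 and C9-C1 are the single bonds between them. C7 and C9 stand cis across C1-C5. In both reactions, a new single bond forms between the methylene ends, and C2-C3 closes the ring. No bond breaks outright in the drawing. C7-C3, C1-C5 and C2-C9 each drop to a single bond, while C5-C7 and C9-C1 each rise to a double bond. The varied group sits on C7, next to C3, an atom that gains the new bond. Each product is a six-membered carbocycle, a cyclohexadiene, and keeps its varied group on the ring.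

Both members' barriers are counted from the reactant at its lowest located minimum; both media use one set of geometries, optimised in the gas phase; the barriers are given in electronic energy, all of them at B3LYP-D3(BJ)/def2-SVP; which barrier is the lower is said only for gaps over 1.0 kcal/mol. In the gas phase the calculation gives 26.9 kcal/mol for the phenoxy member and 24.0 kcal/mol for the 4-bromophenyl member; the 4-bromophenyl member's is the lower by 2.9 kcal/mol. In a conductor-like polarizable continuum model of acetonitrile the barrier is 26.7 kcal/mol for the phenoxy member and 23.7 kcal/mol for the 4-bromophenyl member; the 4-bromophenyl member's is the lower by 3.0 kcal/mol. Going from the gas phase to the conductor-like model of acetonitrile, the barrier of the phenoxy member moves by -0.2 kcal/mol, that of the 4-bromophenyl member by -0.3 kcal/mol; with its sign, as the 4-bromophenyl member's barrier less the phenoxy member's, the gap reads -2.9 kcal/mol and then -3.0 kcal/mol: a move of 0.1 kcal/mol. For the 108 pairs counted in this class, which 88 reactions make up, a gap moves by 0.2 kcal/mol in the median where a barrier moves by 0.2 kcal/mol (sizes alone), and by 0.5 kcal/mol or less in eight pairs of ten; 74 of the pairs have a gap that is called in the gas phase: in the conductor-like model of acetonitrile the order is kept in 67 of these, turned round in none and too close to call in 7; this pair is among those counted. When a further pair of the class is taken up, the gap in the gas phase stands for the gap in the conductor-like model of acetonitrile, give or take 0.5 kcal/mol in eight cases of ten; a barrier by itself moves by 0.2 kcal/mol in the median, no further than a gap (0.2 kcal/mol); none of these numbers says how accurate the continuum model is. This pair's gap moves by 0.1 kcal/mol, within the allowance of 0.5 kcal/mol; the 4-bromophenyl member has the lower barrier in the gas phase and in the conductor-like model of acetonitrile alike: the order holds.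

How often such an estimate holds was counted on some computed cases of the class; for further cases it may hold less often.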